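What changes between the two sides of `COC(=O)[N-:6][N+:7](C)=[CH2:5].Br[C:9]#[CH:3]>>COC(=O)[N:6]1[N:7](C)[CH2:5][CH:3]=[C:9]1Br`?

Let us begin with the groups at the reacting atoms. N6 carries a formal negative charge and a methoxycarbonyl group. N7, its neighbour, carries a formal positive charge and a methyl group, and it is double-bonded to C5, a methylene end with two hydrogens. In the other molecule, a triple bond joins C9, which carries bromine, to C3, which carries one hydrogen.

As drawn, from left to right, this step is a 1,3-dipolar cycloaddition of an azomethine imine to an alkyne.

The left side is two separate molecules, the azomethine imine and bromoacetylene. The right side is one molecule, a five-membered ring with two neighbouring nitrogens and one carbon-carbon double bond. Two bonds are new on the product side: C5-C3 forms, joining the methylene end to the hydrogen-bearing alkyne carbon, and N6-C9 forms, joining the nitrogen with the methoxycarbonyl group to the bromine-bearing carbon. No bond is lost outright. C5-N7 drops to a single bond, and C3-C9, a triple bond on the left, is drawn double on the right. C9 has bromine, C3 and N6 as its three neighbours in the product. The product carries no formal charges.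

The geometries come from B3LYP-D3(BJ)/def2-SVP and stay the same at both levels; all energies are electronic energies in the gas phase; a reaction energy is the difference between the separate, relaxed molecules of the two sides. At B3LYP-D3(BJ)/def2-SVP this step's reaction energy is -65.0 kcal/mol; at ωB97M-V/def2-TZVP it is -64.1 kcal/mol; that is a shift of +0.9 kcal/mol. In this class, with 137 steps counted, shifts run from +0.7 kcal/mol to +2.8 kcal/mol in eight cases of ten, with a median of +1.7 kcal/mol; among those counted, this step lies inside that span. With a further step of this class in hand, the estimate of the reaction energy at ωB97M-V/def2-TZVP is the value at B3LYP-D3(BJ)/def2-SVP plus 1.7 kcal/mol, with a margin of 1.1 kcal/mol, that span's farthest reach from its median; that margin is on the change of level alone. Applied to this step, the rule turns -65.0 kcal/mol into -63.3 kcal/mol (plus 1.7 kcal/mol), where ωB97M-V/def2-TZVP gives -64.1 kcal/mol, a gap of 0.8 kcal/mol, inside the margin.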